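`Fc1cccc([N:6]=[N+:2]=[N-:7])c1.COC[C:4]#[CH:8]`

Can you take me through this reaction step by step, from the two starting molecules to the ring they make?

Two new bonds have to be made, N6-C4 and N7-C8, in `Fc1cccc([N:6]=[N+:2]=[N-:7])c1.COC[C:4]#[CH:8]>>COC[c:4]1[n:6](-c2cccc(F)c2)[n:2][n:7][cH:8]1`. No bond is drawn as breaking outright, so the two molecules join. Let us take the drawing atom by atom and keep the labels in mind for the whole way.

Start with the azide. Its three nitrogens form a chain: N6 is bonded to the fluorinated benzene ring, N2 in the middle carries the formal plus charge, and N7 at the end of the chain carries the formal minus charge. N2-N7 is drawn as a double bond here. Now the alkyne. C4 carries the methoxymethyl group, C8 carries a hydrogen, and C4-C8 is the triple bond.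

Turn to the right-hand side of the drawing. The product holds a five-membered ring of three nitrogens and two carbons. In it, C4 with its methoxymethyl group is joined to N6 with its benzene ring, C8 with its hydrogen is joined to N7, and N2 stands between N6 and N7.

As drawn, from left to right, this step is a 1,3-dipolar cycloaddition of an azide to an alkyne.

Along the path the bonds change in one stage.

For the energies, the level here is B3LYP-D3(BJ)/def2-SVP in the gas phase and the kind of energy electronic energy, save where another is named; a barrier is measured from the complex of the two partners. For the bonds, the bond orders are of Wiberg's kind, in the IAO basis.

Where does the transition state lie? 29% of the stretch of the path in which the bonds change lies before the transition state. Look at N6-C4 and N7-C8 there: at 29% of the stretch of the path in which the bonds change the electronic energy at B3LYP-D3(BJ)/def2-SVP in the gas phase is 18.9 kcal/mol above the complex of the two partners, with N6-C4 at 2.27 Å (bond order 0.24), N7-C8 at 2.07 Å (0.35).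

How high is the climb to that point? The climb comes out as an 18.9 kcal/mol barrier in electronic energy above the complex of the two partners at B3LYP-D3(BJ)/def2-SVP in the gas phase. Beside it stands a 23.8 kcal/mol barrier in electronic energy above the complex of the two partners at ωB97M-V/def2-TZVP//B3LYP-D3(BJ)/def2-SVP in the gas phase.

How far have the two forming bonds come at the transition state? Early or late is judged here by the bond orders: on average the two forming bonds have come 23% of their way at the transition state (early under 40%, late over 60%), which makes it early; the place on the way, in per cent of the stretch, is a second measure.

Then look again at N6-C4 and N7-C8: at 75% of the stretch of the path in which the bonds change the electronic energy at B3LYP-D3(BJ)/def2-SVP in the gas phase is 19.6 kcal/mol below the complex of the two partners, with N6-C4 at 1.78 Å (bond order 0.87), N7-C8 at 1.46 Å (1.12).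

From the point at 75% of that stretch the energy has 43.8 kcal/mol yet to fall to the minimum at the product end of the path. The calculation gives a reaction energy of -63.4 kcal/mol in electronic energy between the minima at the two ends of the path at B3LYP-D3(BJ)/def2-SVP in the gas phase.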